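How far along its path does the saddle point of `FC(F)C/[C:1](=[O+:5]/[O-:4])[CH2:6]C(F)F>>FC(F)C/[C:1]([O:5][OH:4])=[CH:6]\C(F)F` lie, and does this step go with its class?

Start with the bonds that have to be made and broken: H6-O4 forms and H6-C6 breaks. The step drawn here, read from left to right, is a 1,4-shift of a hydrogen from the syn alkyl group of a carbonyl oxide to its end oxygen.

Let us read the left side of the drawing atom by atom. The reactant is a carbonyl oxide. C1 is doubly bonded to O5, and O5 is singly bonded to O4. O5 carries a formal positive charge and O4 a formal negative charge, and the molecule as a whole is neutral. In the reactant O4 is bonded to O5 alone, and it is the end atom of this chain.

C1 carries no hydrogen. Its two remaining bonds go to carbon: one to C6 and one to the methylene carbon of a 2,2-difluoroethyl group. C6 is itself a methylene carbon and the start of a second 2,2-difluoroethyl group, which makes the two arms on C1 identical in constitution. C6 bears H6, a second hydrogen and a difluoromethyl group. The fluorine atoms therefore sit on the carbon next to C6, and none sits on a reacting atom.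

Now the right side. The product is an alkene that bears a hydroperoxide group, and it has no formal charges. The former H6 now sits on O4, and the two oxygen atoms are still bonded to each other. The connection runs from O4 through O5 and C1 to C6, and H6 passes from one end of that chain to the other.

The drawn bonds between the heavy atoms change as well. C6-C1 rises to a double bond, and C1-O5 drops to a single bond. C6 keeps its second hydrogen and its difluoromethyl group, and C1 keeps the untouched 2,2-difluoroethyl group. The alkene carbons of the product are thus C1 and C6: C1 bears the hydroperoxide oxygen O5 and the intact arm, while C6 bears one hydrogen and the difluoromethyl group.

Energies are electronic, at B3LYP-D3(BJ)/def2-SVP in the gas phase, counted from the minimum at the reactant end of the path; how far a bond has come means the share made of its change in Wiberg bond order between the path's two ends. This step's barrier is 14.4 kcal/mol and its reaction energy -17.0 kcal/mol. The saddle point has H6-O4 at 1.36 Å (bond order 0.37) and H6-C6 at 1.34 Å (bond order 0.50). There the two forming and breaking bonds have come 43% of their way on the mean; in its class, 54 steps computed alike, the median is 44% and eight of ten lie between 42% and 48%: this step lies at the lower edge of that span, within a point of its end. Halved at the median of their reaction energies, -17.3 kcal/mol, these steps show a median of 43% at the saddle points of the more downhill half and of 46% in the other half: 3 points apart, the more downhill half the less far along, but step by step the tie is weak (a correlation of +0.27 between reaction energy and progress; under +0.50): in this class the two halves do not part clearly; this step is of the less downhill half. Over 167 classes computed alike the classes' saddle points lie at a median of 26% in the most downhill third of the classes, by their median reaction energies (-107.9 kcal/mol to -35.0 kcal/mol), of 39% in the middle third and of 51% in the third at the uphill end (-7.8 kcal/mol to +38.4 kcal/mol); this step's class, at -17.3 kcal/mol, stands in the middle third; for related steps textbooks know this direction, the more downhill the earlier the saddle point, as the Hammond postulate. Eight of ten or more of the steps of this step's class keep within 4 points of its median; allow for as much on a next step of the class.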